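Start with the groups, as you can read them off the drawing: in `CC[C:3]#[N+:8][CH2-:9].C[C:6]#[C:7]Br>>CC[C:3]1=[N:8][CH2:9][C:7](Br)=[C:6]1C` an ethyl group sits on C3, a methyl group sits on C6, and a bromine atom sits on C7. The step drawn here, read from left to right, is a 1,3-dipolar cycloaddition of a nitrile ylide to an alkyne. What do you have in the ylide? A chain of three atoms, C3, N8 and C9. C3 carries the ethyl group and is triply bonded to N8, N8 bears the formal positive charge, and C9 is a methylene end with the formal negative charge. And in the alkyne? C6 and C7 are joined by a triple bond, and this molecule has no formal charges. Which atoms meet? Read the labels across the arrow. C3, the carbon with the ethyl group, is bonded in the product to C6, the carbon with the methyl group: C3-C6 is a new bond. C9, the methylene end, is bonded to C7, the carbon with the bromine atom: C9-C7 is the other new bond. What becomes of the triple bond of the alkyne? C6-C7 is a double bond on the right of the arrow. The product is a five-membered ring of C3, N8, C9, C7 and C6, and it has no formal charges. Its C3-N8 bond is a double bond, C3 bears the ethyl group, C6 the methyl group, C7 the bromine atom, and C9 is a ring methylene. Barriers from the separated molecules, in electronic energy, in the gas phase, on geometries optimised at B3LYP-D3(BJ)/def2-SVP. The barrier of this step: 9.4 kcal/mol at M06-2X/def2-TZVP; 8.6 kcal/mol at ωB97M-V/def2-TZVP; the move, -0.8 kcal/mol. Over 50 steps of the class, computed alike, that change has a median of -0.3 kcal/mol; its middle eight tenths run from -0.8 kcal/mol to +0.2 kcal/mol: this step lies at the lower edge of that span. The class's median move, -0.3 kcal/mol, is small: what counts on a next step of this class computed alike is the allowance: the barrier at M06-2X/def2-TZVP with the median added came within 0.5 kcal/mol of the barrier at ωB97M-V/def2-TZVP in eight of ten or more of these steps. This step's own sum, 9.1 kcal/mol, misses its barrier at ωB97M-V/def2-TZVP by 0.5 kcal/mol: within the allowance; taken as it is, the barrier at M06-2X/def2-TZVP misses that at ωB97M-V/def2-TZVP by 0.8 kcal/mol; this step is one of the 50 steps counted.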